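Looking at `S(c1c(F)cc(F)cc1)c1cn2c(c[c:3]1[Cl:9])nnc2C(C)C.c1cn[n-:4]c1>>c1c2n(c(C(C)C)nn2)cc([c:3]1-[n:4]1cccn1)Sc1c(cc(F)cc1)F.[Cl-:9]`, the forecaster thought of C3 as the activated position of a pyridinium-type ring, opposite the bridgehead nitrogen. The drawing shows an attack by an anion on an aromatic carbon that bears a halogen. Between the two sides of the drawing C3-N4 forms and C3-Cl9 breaks; the ring carbon next to C3 bears the sulfur of the difluorophenyl thioether group throughout.

Negative charge pushed into the ring should spread onto the neighbouring carbons, the bridgehead nitrogen and the triazole ring. The forecaster thought the adjacent arylthio group would have only a modest net effect on the barrier. The forecaster judged the pyrazolide a delocalised and fairly weak nucleophile, but it reasoned that the anion would be bare in the gas phase. The forecaster pictured the anion held fairly strongly by the ring hydrogens and the polarised ring, and it reasoned that the barrier should include losing part of that binding and disturbing the aromatic ring. The forecaster expected C3-N4 to be largely formed at the transition state, but it expected the bond to remain longer than a normal single bond. C3-Cl9 should be moderately stretched beyond its ground length at the saddle point, since the forecaster judged chloride departure to be well under way but incomplete.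

The neural network potential OrbMol v2 provided both geometries and energies. Numbers mean gas-phase electronic energy, measured from the complex of the two partners. The attack of N4 on C3 faces a barrier that comes to 24.5 kcal/mol. The blind forecast of 17.0 kcal/mol for the barrier lies 7.5 kcal/mol under the calculated value. Across the whole step the calculation reports a reaction energy of -21.4 kcal/mol between the path's two minima, where the products stay together as one complex. The start is one located arrangement of the partners, in one conformer, which need not be the lowest.

The next question is how far the two bonds have changed at the transition state. Charges and Wiberg bond orders were computed with GFN2-xTB. The saddle point carries a bond order of 0.44 for C3-N4 at the saddle point and a bond order of 0.92 for C3-Cl9. In the same structure, the substrate has taken up electron density at the saddle point, and the pyrazolide has given up electron density at the transition state.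

Now the lengths of the two bonds, beginning with the new one. The product has C3-N4 measuring 1.41 Å in the path's last minimum, and the saddle point has C3-N4 at 1.89 Å in the transition state. The guess of 1.82 Å for C3-N4 is 0.07 Å shorter than the calculated value. For the bond to chlorine, the reactant has C3-Cl9 at 1.74 Å at the path's start, and the saddle point has C3-Cl9 measuring 1.78 Å in the transition state. The guess of 2.00 Å for C3-Cl9 is 0.22 Å longer than the calculated value. The potential was trained to match ωB97M-V/def2-TZVPD. The energy of the saddle point was lowered by three tenths of a kcal/mol, to match DFT on related steps.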